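`COC(=O)[CH:3]=[N+:1]=[N-:8].C[C:5](C)=[N:6]C(F)(F)F`

The bonds to be made are C3-C5 and N8-N6, and as drawn in the reaction `COC(=O)[CH:3]=[N+:1]=[N-:8].C[C:5](C)=[N:6]C(F)(F)F>>COC(=O)[C@@H:3]1[N:1]=[N:8][N:6](C(F)(F)F)[C:5]1(C)C` none is broken outright.

The step drawn here, read from left to right, is a 1,3-dipolar cycloaddition of a diazo compound to an imine.

The diazo compound, `COC(=O)[CH:3]=[N+:1]=[N-:8]`, is methyl diazoacetate. Its three reacting atoms form the chain C3, N1, N8. C3 carries one hydrogen and the methyl ester group and is joined to N1 by a double bond. N1 bears the formal positive charge and is joined by a second double bond to N8, which bears the formal negative charge and carries no substituent. The imine, `C[C:5](C)=[N:6]C(F)(F)F`, is the imine of acetone with a trifluoromethyl group on nitrogen. Its reacting atoms are C5 and N6, linked by a double bond and free of formal charge. C5 carries two methyl groups, N6 carries the trifluoromethyl group, and neither atom bears hydrogen. The carbon end of the diazo chain, C3, bonds to the imine carbon, C5, and the nitrogen end, N8, bonds to the imine nitrogen, N6. C3-N1 drops to a single bond, and C5-N6 drops to a single bond. N1-N8 is drawn as a double bond on both sides of the arrow.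

The product, `COC(=O)[C@@H:3]1[N:1]=[N:8][N:6](C(F)(F)F)[C:5]1(C)C`, is a triazoline, with a new ring of five atoms that holds three adjacent nitrogens and no formal charge. In it C3 is a stereocentre bearing the hydrogen and the ester group, C5 is a quaternary carbon, and N6 has three single bonds, one of them to the trifluoromethyl group.

Gas phase, electronic energies, barriers from the separated molecules; the geometries come from B3LYP-D3(BJ)/def2-SVP. The barrier of this step: 17.4 kcal/mol at B3LYP-D3(BJ)/def2-SVP; 22.5 kcal/mol at B3LYP-D3(BJ)/def2-TZVP; the move, +5.1 kcal/mol. Among the 54 steps of its class computed alike the median move is +3.3 kcal/mol; between +2.3 kcal/mol and +4.9 kcal/mol lie eight of ten: this step lies over the upper end of that span. The barrier at B3LYP-D3(BJ)/def2-SVP with the class's median added came within 1.6 kcal/mol of the barrier at B3LYP-D3(BJ)/def2-TZVP in eight of ten or more of these steps: allow for as much on a next step of the class. On this step itself 17.4 kcal/mol with the median added gives 20.7 kcal/mol, 1.8 kcal/mol from the 22.5 kcal/mol at B3LYP-D3(BJ)/def2-TZVP: outside that allowance; without the median added the miss is 5.1 kcal/mol; this step is itself among the 54 steps counted.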